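Let us start with what stands on the board. The diene `[CH2:7]=[CH:2][C:3](=[CH2:1])OC` carries a methoxy group on C3, one of its two inner carbons; C1 and C7 are its unsubstituted methylene ends, and C2 bears only a hydrogen. The other partner, `N#C/[CH:9]=[CH:8]/Cl`, has a cyano group on C9 and a chlorine on C8, placed trans across the double bond. Two new bonds are needed to close a six-membered carbocycle: C7-C9 forms and C1-C8 forms. Within the diene, C7-C2 drops to a single bond, C3-C1 drops to a single bond, and C2-C3 rises to a double bond. C9-C8 drops to a single bond as well. At the saddle point the reacting atoms make a ring of six atoms, and the path we are looking at is the exo one.

What would we say with no computer at hand? The forecaster reasoned that the methoxy group should help the diene and that the cyano group should help the other partner. It thought that the chlorine on the same double bond would get in the way and would dilute the polarisation. It also expected the exo arrangement to add something to the cost. For the reaction energy, the forecaster argued that two pi bonds would be traded for two sigma bonds, and it assumed that the substituents would change this trade very little.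

Now we need a convention: unless something else is named, an energy here is an electronic energy at ωB97M-V/def2-TZVP on geometries from B3LYP-D3(BJ)/def2-SVP in the gas phase, and a barrier is counted from the separated molecules. For the climb to the saddle point we get a barrier of 19.7 kcal/mol in electronic energy above the separated molecules at ωB97M-V/def2-TZVP//B3LYP-D3(BJ)/def2-SVP in the gas phase. On that height, the blind forecast of 19.0 kcal/mol for the barrier in electronic energy above the separated molecules at ωB97M-V/def2-TZVP//B3LYP-D3(BJ)/def2-SVP in the gas phase came out 0.7 kcal/mol too low, which counts as a hit. The ring closure itself comes with a reaction energy of -49.9 kcal/mol in electronic energy between the separate, relaxed molecules of the two sides at ωB97M-V/def2-TZVP//B3LYP-D3(BJ)/def2-SVP in the gas phase. The blind forecast of -40.0 kcal/mol for the reaction energy in electronic energy between the separate, relaxed molecules of the two sides at ωB97M-V/def2-TZVP//B3LYP-D3(BJ)/def2-SVP in the gas phase came out 9.9 kcal/mol too high.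

From where do we count? The two partners form a complex on their way in, and from that zero the same saddle point stands for a barrier of 22.4 kcal/mol in electronic energy above the complex of the two partners at ωB97M-V/def2-TZVP//B3LYP-D3(BJ)/def2-SVP in the gas phase. At the level of the geometries, counted from the complex of the two partners the barrier in electronic energy at B3LYP-D3(BJ)/def2-SVP in the gas phase is 4.3 kcal/mol higher than counted from the separated molecules. One caution: in a basis of this size each partner borrows the other's basis functions once the two are close, which lowers the complex and the transition state by a few kcal/mol against the separated molecules (basis-set superposition).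

Then the level of theory, with the structures left as they are: on the geometries optimised at B3LYP-D3(BJ)/def2-SVP, the saddle point's and those of the minima on both sides, the barrier in electronic energy above the separated molecules in the gas phase comes to 12.1 kcal/mol at B3LYP-D3(BJ)/def2-SVP, 15.9 kcal/mol at B3LYP-D3(BJ)/def2-TZVP, 16.6 kcal/mol at ωB97X-D/def2-SVP, 20.3 kcal/mol at ωB97X-D/def2-TZVP and 19.7 kcal/mol at ωB97M-V/def2-TZVP. Taking the basis set alone, in electronic energy in the gas phase, the change from B3LYP-D3(BJ)/def2-SVP to B3LYP-D3(BJ)/def2-TZVP//B3LYP-D3(BJ)/def2-SVP raises the barrier, counted from the separated molecules, by 3.8 kcal/mol. Taking the functional alone, in electronic energy in the gas phase, the change from B3LYP-D3(BJ)/def2-SVP to ωB97X-D/def2-SVP//B3LYP-D3(BJ)/def2-SVP raises the barrier, counted from the separated molecules, by 4.5 kcal/mol. With both changed, in electronic energy in the gas phase, the change from B3LYP-D3(BJ)/def2-SVP to ωB97X-D/def2-TZVP//B3LYP-D3(BJ)/def2-SVP raises the barrier, counted from the separated molecules, by 8.2 kcal/mol.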